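`CC(=O)[C:5]#[N+:1][S-:4].CC(C)(C)[C:9]#[CH:6]`

I look at the groups first. An acetyl group sits on C5, and N1 stands next to it. S4 ends that chain. The alkyne carries a tert-butyl group on C9 and one hydrogen on C6. Here is the step as drawn: `CC(=O)[C:5]#[N+:1][S-:4].CC(C)(C)[C:9]#[CH:6]>>CC(=O)[c:5]1[n:1][s:4][c:9](C(C)(C)C)[cH:6]1`.

As drawn, from left to right, this step is a 1,3-dipolar cycloaddition of a nitrile sulfide to an alkyne.

I count two forming bonds: C5-C6 and S4-C9. The drawn product holds a five-membered ring. Good, that is the map.

Now the forecaster's reasoning, before any number. The forecaster reasoned that the dipole would bend easily toward the transition state. It expected the acetyl group to make the dipole a better electrophilic partner for the alkyne. It thought the tert-butyl group would add a small cost at C9. From these points the forecaster inferred a figure for the barrier. For the overall energy, the forecaster reasoned that two pi bonds would be traded for two new sigma bonds. It expected the product ring to add a large stabilization. It also thought the nitrile sulfide would start high in energy. So the forecaster expected a strongly exothermic step.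

I need a convention before I go on: what follows is electronic energy at ωB97M-V/def2-TZVP on geometries from B3LYP-D3(BJ)/def2-SVP in the gas phase wherever nothing else is named, with each barrier counted from the separated molecules. With that fixed, I write down the first figure. The calculation finds a barrier in electronic energy above the separated molecules at ωB97M-V/def2-TZVP//B3LYP-D3(BJ)/def2-SVP in the gas phase that comes to 6.3 kcal/mol. On the height of this saddle point, the blind forecast of 12.0 kcal/mol for the barrier in electronic energy above the separated molecules at ωB97M-V/def2-TZVP//B3LYP-D3(BJ)/def2-SVP in the gas phase came out 5.7 kcal/mol too high.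

That is the bare electronic number. I walk up the kinds of energy one at a time. Next comes a barrier in electronic energy with zero-point energy above the separated molecules at ωB97M-V/def2-TZVP//B3LYP-D3(BJ)/def2-SVP in the gas phase that comes to 7.1 kcal/mol. My following stop shows a barrier in enthalpy above the separated molecules at ωB97M-V/def2-TZVP//B3LYP-D3(BJ)/def2-SVP in the gas phase that comes to 6.8 kcal/mol.

Now the quantity I care about most. The free energy of activation is the free-energy gap between the saddle point and the starting state, the quantity that sets the rate. The harmonic treatment gives a barrier in free energy (harmonic, 1 atm) above the separated molecules at ωB97M-V/def2-TZVP//B3LYP-D3(BJ)/def2-SVP in the gas phase that comes to 18.9 kcal/mol. Low modes next: I note a barrier in free energy (low modes after Grimme, 1 atm) above the separated molecules at ωB97M-V/def2-TZVP//B3LYP-D3(BJ)/def2-SVP in the gas phase that comes to 19.8 kcal/mol. I switch the standard state and return to the harmonic modes, which leaves a barrier in free energy (harmonic, 1 M) above the separated molecules at ωB97M-V/def2-TZVP//B3LYP-D3(BJ)/def2-SVP in the gas phase that comes to 17.0 kcal/mol. With the low modes again I write a barrier in free energy (low modes after Grimme, 1 M) above the separated molecules at ωB97M-V/def2-TZVP//B3LYP-D3(BJ)/def2-SVP in the gas phase that comes to 17.9 kcal/mol.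

One question remains for the same saddle point. Where do I start the count? So far I have used one zero. A second one gives a barrier in electronic energy above the complex of the two partners at ωB97M-V/def2-TZVP//B3LYP-D3(BJ)/def2-SVP in the gas phase that comes to 11.0 kcal/mol. Back in free energy, that zero shows a barrier in free energy (harmonic, 1 M) above the complex of the two partners at ωB97M-V/def2-TZVP//B3LYP-D3(BJ)/def2-SVP in the gas phase that comes to 13.6 kcal/mol.

Now I follow the step to its end.

The path shows a -89.2 kcal/mol reaction energy in electronic energy between the minima at the two ends of the path at ωB97M-V/def2-TZVP//B3LYP-D3(BJ)/def2-SVP in the gas phase. The double-zeta level shows a -80.0 kcal/mol reaction energy in electronic energy between the minima at the two ends of the path at B3LYP-D3(BJ)/def2-SVP in the gas phase. The two sides show a -93.9 kcal/mol reaction energy in electronic energy between the separate, relaxed molecules of the two sides at ωB97M-V/def2-TZVP//B3LYP-D3(BJ)/def2-SVP in the gas phase. The blind forecast of -78.0 kcal/mol for the reaction energy in electronic energy between the separate, relaxed molecules of the two sides at ωB97M-V/def2-TZVP//B3LYP-D3(BJ)/def2-SVP in the gas phase came out 15.9 kcal/mol too high.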